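Which groups sit on the atoms that react in `CC(=O)[N-:3]/[N+:2](C)=[N:6]/C.C1[CH:9]=[CH:1]1>>CC(=O)[N:3]1[N:2](C)[N:6](C)[C@@H:9]2C[C@H:1]12`? On the left, N3 carries an acetyl group and a formal negative charge, N2 carries a methyl group and a formal positive charge, and N6 carries a methyl group. C9 and C1 each carry one hydrogen, and both are bonded to the methylene carbon of the second molecule. As drawn, from left to right, this step is a 1,3-dipolar cycloaddition of an azimine to an alkene.

What is each molecule? The azimine is an open chain of three nitrogens, N3, N2 and N6, with a double bond drawn between N2 and N6. The alkene is cyclopropene, a three-membered ring in which C9-C1 is the double bond. The product is a single bicyclic molecule with no formal charge: a five-membered ring of N3, N2, N6, C9 and C1 shares the C9-C1 bond with the three-membered ring.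

Which bonds are new on the product side? Two bonds form: N6-C9 joins the methyl-bearing end of the chain to one alkene carbon, and N3-C1 joins the acetyl-bearing end to the other.

Which bonds are gone? In the drawing, no pair of bonded atoms comes apart: N6-N2 drops to a single bond, and C9-C1 drops to a single bond.

The geometries come from B3LYP-D3(BJ)/def2-SVP and stay the same at both levels; electronic energies in the gas phase are used throughout; each reaction energy is taken between the separate, relaxed molecules of the two sides. At B3LYP-D3(BJ)/def2-SVP this step's reaction energy is -69.7 kcal/mol; at ωB97M-V/def2-TZVP it is -70.9 kcal/mol: a shift of -1.2 kcal/mol. For this class (232 counted steps), the shift has its median at -1.5 kcal/mol; -2.9 kcal/mol to -0.2 kcal/mol holds eight of ten; among those counted, this step lies inside that span. On a further step of the class, the estimate of the reaction energy at ωB97M-V/def2-TZVP is the value at B3LYP-D3(BJ)/def2-SVP less 1.5 kcal/mol, allowing 1.4 kcal/mol, as far as that span reaches from the median; such a margin covers the move from one level to the other and says nothing of the error left at the second. On this step: -69.7 kcal/mol less 1.5 kcal/mol gives -71.2 kcal/mol, where ωB97M-V/def2-TZVP gives -70.9 kcal/mol, 0.3 kcal/mol away, inside the margin.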